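The forecaster could see the drawn structures, the list of bonds that change, the level of theory, the medium and the question asked; it could see no number of the calculation. The step as drawn is `[BH3-:8][NH3+:7].Brc1ccc(C[CH:9]=[O:1])cc1>>[BH2:8][NH2:7].Brc1ccc(C[CH2:9][OH:1])cc1`. The step drawn here, read from left to right, is a transfer of two hydrogens from an amine borane to a carbonyl group. Partner A is `[BH3-:8][NH3+:7]`, which bears H8, H7, N7 and B8, and partner B is `[O:1]=[CH:9]Cc1ccc(Br)cc1`, which bears O1 and C9.

The structures can be read directly. B8 is bonded to N7, B8 carries H8 and N7 carries H7. C9 is doubly bonded to O1, and a methylene group joins C9 to the benzene ring that bears the bromine. Bonds H7-O1 and H8-C9 form, bonds H7-N7 and B8-H8 break, and C9-O1 drops to a single bond.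

The forecaster reasoned that H8 would move to C9 as a hydride while H7 moved to O1 as a proton. It reasoned that no ions would be created and that the two transfers would be electronically coupled. The forecaster judged that the ring would act only as a weakly withdrawing alkyl substituent, with no conjugation to the carbonyl. The remote bromine should have almost no effect. The carbonyl should therefore behave much like that of a simple aliphatic aldehyde. The one alkyl group on C9 should make the hydride transfer harder than to formaldehyde and easier than to a ketone. The forecaster inferred its figure for the barrier from these points.

The forecaster thought that the hydride transfer would be the polarizing event. It reasoned that this event would build negative charge on O1 and that the proton transfer would respond to it. B8-H8 should be stretched considerably at the transition state. H7-N7 should be only modestly elongated, with the proton still largely on nitrogen. The forecaster assumed a reaction that would be exothermic but not strongly so. It concluded that the transition state should be central, with one transfer advanced and the other lagging.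

Energies come first. Barriers are counted from the separated molecules; unless something else is named they are given in electronic energy, in the gas phase, at ωB97M-V/def2-TZVP//B3LYP-D3(BJ)/def2-SVP. The calculation assigns the step a -25.7 kcal/mol reaction energy in electronic energy between the separate, relaxed molecules of the two sides at ωB97M-V/def2-TZVP//B3LYP-D3(BJ)/def2-SVP in the gas phase. Two barriers describe the climb. One is a barrier in electronic energy above the complex of the two partners at ωB97M-V/def2-TZVP//B3LYP-D3(BJ)/def2-SVP in the gas phase that comes to 13.3 kcal/mol. The other is a barrier in electronic energy above the separated molecules at ωB97M-V/def2-TZVP//B3LYP-D3(BJ)/def2-SVP in the gas phase that comes to 0.8 kcal/mol. The blind forecast of 22.0 kcal/mol for the barrier in electronic energy above the separated molecules at ωB97M-V/def2-TZVP//B3LYP-D3(BJ)/def2-SVP in the gas phase was 21.2 kcal/mol too high.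

Geometry is the next question, beginning with the two bonds that break. On the nitrogen side, the optimised path takes H7-N7 at 1.03 Å at the reactant end of the path to H7-N7 at 1.15 Å at the transition state. The forecast of 1.15 Å for H7-N7 was exactly right, which counts as a hit. On the boron side, the path takes B8-H8 at 1.23 Å at the reactant end of the path to B8-H8 at 1.38 Å at the transition state. The forecast of 1.35 Å for B8-H8 was 0.03 Å too short, which counts as a hit. The two forming bonds appear as H7-O1 at 1.38 Å and H8-C9 at 1.37 Å. Their final values are H7-O1 at 0.97 Å at the product end of the path and H8-C9 at 1.11 Å.

What of the electrons? The frontier orbitals offer a starting point. The gap from the HOMO of partner A to the LUMO of partner B at B3LYP-D3(BJ)/def2-SVP, 6.4 eV, is smaller than the gap from the HOMO of partner B to the LUMO of partner A at B3LYP-D3(BJ)/def2-SVP, 6.8 eV. Charges are IAO charges and bond orders are Wiberg bond orders in the IAO basis, at B3LYP-D3(BJ)/def2-SVP. In the computed structures, partner A has given up 0.28 e of charge at the transition state, and partner B has taken up 0.28 e of charge at the transition state. The boron atom has -0.35 e on B8 at the reactant end of the path and -0.16 e on B8 at the transition state. The carbonyl carbon has 0.29 e on C9 at the reactant end of the path and 0.18 e on C9 at the transition state.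

How far has each bond come at the saddle point? For the bonds to hydrogen, the bond order of H7-N7 at the transition state, 0.61, is larger than that of B8-H8, 0.50, and the bond order of H7-O1 at the transition state, 0.29, is smaller than that of H8-C9, 0.44. The heavy-atom framework shows C9-O1 with a bond order of 1.38 at the transition state and B8-N7 with a bond order of 0.92. On the oxygen and nitrogen side, H7-O1 has covered 31% of the way to its product bond order, and H7-N7 has covered 30% of the way to its product bond order. On the carbon and boron side, H8-C9 has covered 46% of the way to its product bond order, and B8-H8 has covered 49% of the way to its product bond order. On average the four forming and breaking bonds stand at 39% of their change in bond order. The blind forecast that the transition state would be central does not hold: the saddle point is early.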